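On the left of `Fc1ccccc1[C:2]#[N+:3][CH-:4][C:10]1=[C:9]([CH3:8])CCC1>>Fc1ccccc1/[CH:2]=[N:3]/[CH:4]=[C:10]1/CCC[C:9]1=[CH2:8]`, C2 carries a phenyl ring with a fluorine beside the point of attachment and is drawn triple-bonded to N3. N3 bears the positive charge, and C4, the carbon with the negative charge, is joined to C10 of a carbocyclic ring. The ring neighbour of C10 is C9, which carries the methyl group C8, and H8 is one of the hydrogens of that group.

The step drawn here, read from left to right, is a [1,6] shift of hydrogen from a methyl group, cis to the dipole on the far carbon of the vinyl group, to the nitrile carbon of a C-vinyl nitrile ylide, giving a 2-azatriene.

Which bonds have to change? H8-C2 forms and H8-C8 breaks. In the drawing, C8-C9 rises to a double bond, C10-C4 rises to a double bond, C9-C10 drops to a single bond and C2-N3 drops to a double bond.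

H8 has to travel from the methyl carbon to the carbon at the other end of the chain C9, C10, C4, N3. Where does it stand at the saddle point? The optimised ends of the path have H8-C8 measuring 1.10 Å at the reactant end of the path and H8-C2 measuring 1.10 Å at the product end of the path. Between them, the saddle point has H8-C2 at 1.42 Å and H8-C8 at 1.30 Å at the transition state.

How far has each of the two bonds come? Bond orders are Wiberg bond orders in the IAO basis and charges are IAO charges, at B3LYP-D3(BJ)/def2-SVP. H8-C2 has covered 43% of the way to its product bond order at the transition state, and H8-C8 has covered 44% of the way to its product bond order. At the transition state, H8-C8 and H8-C2 are about equally far along. Along the whole path, the path has a single stage, and the saddle point is central.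

What of the carbon chain that H8 spans? The saddle point has a bond order of 1.24 for C8-C9 at the transition state and a bond order of 1.27 for C10-C4. In the same structure stand a bond order of 1.50 for C9-C10 and a bond order of 1.45 for C4-N3.

Does the migrating hydrogen change its charge on the way across? The calculation assigns a charge of 0.13 e on H8 at the reactant end of the path and a charge of 0.14 e on H8 at the transition state.

What motion carries H8 over the saddle? The structure has a single imaginary frequency of 1132i cm-1, and of the stretching of the two forming and breaking bonds in the imaginary mode, H8-C2 makes up 53%.

How high is the climb? Energies are given in electronic energy at B3LYP-D3(BJ)/def2-TZVP//B3LYP-D3(BJ)/def2-SVP in the gas phase and a barrier is counted from the minimum at the reactant end of the path, unless something else is named. The calculation finds a barrier of 13.1 kcal/mol above the minimum at the reactant end of the path, in electronic energy at B3LYP-D3(BJ)/def2-TZVP//B3LYP-D3(BJ)/def2-SVP in the gas phase.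

And where does the step end, with the product `C=C1CCC/C1=C/N=C/c1ccccc1F` formed? The path closes with a -20.3 kcal/mol reaction energy between the minima at the two ends of the path, in electronic energy at B3LYP-D3(BJ)/def2-TZVP//B3LYP-D3(BJ)/def2-SVP in the gas phase.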